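Student: How high is the barrier for losing methanol from `C=C(OC)N(N)CN`, and what does the transition state look like?

Tutor: Let us begin with what a forecaster thought who had only the drawn structures to go on. The forecaster pictured the hydrogen on the terminal nitrogen passing to the methoxy oxygen while the carbon-oxygen bond gives way, all within a ring of five atoms. The forecaster reasoned that the fragment left behind would carry separated charges. With no surroundings to steady those charges, it expected the products to lie high above the reactant. The forecaster concluded that the barrier should be large for that reason. It also expected the transition state to come late, with the carbon-oxygen bond stretched close to cleavage and the new bond from oxygen to hydrogen close to made. The forecaster held that the methoxy oxygen would accept the hydrogen poorly until the carbon-oxygen bond had already stretched. In the forecaster's view the aminomethyl group on the central nitrogen and the neighbouring vinyl carbon would ease the barrier only slightly.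

Now read the structures yourself. The labelled reaction is `C=[C:7]([O:2]C)[N:8](CN)[NH2:5]>>[H]/[N:5]=[N+:8](\CN)[C-:7]=C.C[OH:2]`. In the reactant, C7 carries the methoxy oxygen O2 and the nitrogen N8, and N8 carries N5 with its hydrogen H5. O2-H5 forms, C7-O2 breaks, and N5-H5 breaks. The atoms O2, C7, N8, N5 and H5 make up the ring of five.

What does the geometry say? In the reactant the calculation gives C7-O2 at 1.36 Å at the reactant end of the path and N5-H5 at 1.02 Å. The saddle point shows lengths of 1.17 Å for O2-H5 and 2.07 Å for C7-O2 and 1.34 Å for N5-H5 at the transition state. In the released methanol the calculation finds O2-H5 at 0.99 Å at the product end of the path.

To ask how far each bond has gone we need a convention: the charges are IAO charges and the bond orders are of Wiberg's kind, in the IAO basis, at B3LYP-D3(BJ)/def2-SVP. On that measure, C7-O2 stands at 74% of its change in bond order at the transition state. For the two bonds to the hydrogen, O2-H5 stands at 62% of its change in bond order, and N5-H5 stands at 62% of its change in bond order. The bond from N8 to C7 deserves a look as well, and the calculation assigns it a bond order of 1.57 for N8-C7. The charges tell of the departing oxygen: the calculation puts -0.34 e on O2 at the reactant end of the path and then -0.51 e on O2 at the transition state.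

What moves at the very top? The saddle point has a single imaginary frequency of 1162i cm-1. Within that mode, of the stretching of the three forming and breaking bonds in the imaginary mode, N5-H5 makes up 53%, and of the stretching of the three forming and breaking bonds in the imaginary mode, C7-O2 makes up 1%. As for the course of events, along the path the bonds change in one stage.

Now the energies, and a word on how they are counted: what follows is electronic energy at M06-2X/def2-TZVP on geometries from B3LYP-D3(BJ)/def2-SVP in the gas phase wherever nothing else is named, with each barrier counted from the minimum at the reactant end of the path. The calculation gives a barrier of 69.2 kcal/mol in electronic energy above the minimum at the reactant end of the path at M06-2X/def2-TZVP//B3LYP-D3(BJ)/def2-SVP in the gas phase. For the whole step it gives a reaction energy of 57.5 kcal/mol in electronic energy between the minima at the two ends of the path at M06-2X/def2-TZVP//B3LYP-D3(BJ)/def2-SVP in the gas phase.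

That leaves the forecast, item by item. On the forming bond, the blind forecast of 1.15 Å for O2-H5 at the transition state came out 0.02 Å too short, which counts as a hit. On the breaking bond to carbon, the forecast of 2.05 Å for C7-O2 came out 0.02 Å too short, which counts as a hit. On the place of the saddle point, the blind forecast that the transition state would be late holds: the transition state is late. On the energy, the blind forecast of 48.0 kcal/mol for the barrier in electronic energy above the minimum at the reactant end of the path at M06-2X/def2-TZVP//B3LYP-D3(BJ)/def2-SVP in the gas phase came out 21.2 kcal/mol too low.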